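What sits on the reacting atoms? In `Fc1ccccc1[C:1]#[N+:2][O-:5]` the carbon C1 carries a phenyl ring with a fluorine next to the point of attachment, and C1 is tied through N2 to the terminal oxygen O5, with a positive formal charge on N2 and a negative one on O5. In `COC(=O)[C:6]#[C:4]C(F)(F)F` the triple bond runs between C4 and C6; C4 bears the trifluoromethyl group and C6 the methyl ester group.

Which bonds must change? C1-C4 forms and O5-C6 forms, so a ring closes, and the product is `COC(=O)[c:6]1[o:5][n:2][c:1](-c2ccccc2F)[c:4]1C(F)(F)F`. At the saddle point the reacting atoms make a ring of five atoms.

What would one expect from the structures alone? The forecaster reasoned that the ester and the trifluoromethyl group make the alkyne a good taker of electrons from the nitrile oxide, and that this pairing should bring the barrier below that of a plain alkyne. The forecaster thought that the fluorinated phenyl ring on C1 would count for little. For the reaction energy, the forecaster argued that two new single bonds and a heterocycle stabilised as soon as it closes should release a great deal of energy.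

How high is the climb? A convention comes before any energy: unless something else is named, an energy here is an electronic energy at ωB97M-V/def2-TZVP on geometries from B3LYP-D3(BJ)/def2-SVP in the gas phase, and a barrier is counted from the separated molecules. For this saddle point the calculation gives a barrier in electronic energy above the separated molecules at ωB97M-V/def2-TZVP//B3LYP-D3(BJ)/def2-SVP in the gas phase that comes to 9.0 kcal/mol. On the height of the climb, the blind forecast of 12.0 kcal/mol for the barrier in electronic energy above the separated molecules at ωB97M-V/def2-TZVP//B3LYP-D3(BJ)/def2-SVP in the gas phase was 3.0 kcal/mol too high.

Where does the path end? The ring closure comes with a -88.5 kcal/mol reaction energy in electronic energy between the separate, relaxed molecules of the two sides at ωB97M-V/def2-TZVP//B3LYP-D3(BJ)/def2-SVP in the gas phase. The blind forecast of -72.0 kcal/mol for the reaction energy in electronic energy between the separate, relaxed molecules of the two sides at ωB97M-V/def2-TZVP//B3LYP-D3(BJ)/def2-SVP in the gas phase was 16.5 kcal/mol too high.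

What does the other starting point do? The two partners form a complex on their way to the saddle point, and from it the computed result is a barrier in electronic energy above the complex of the two partners at ωB97M-V/def2-TZVP//B3LYP-D3(BJ)/def2-SVP in the gas phase that comes to 17.2 kcal/mol.

What do other levels make of the same geometries? Side by side, the barrier in electronic energy above the separated molecules in the gas phase, always with the saddle point and the minima on both sides as optimised at B3LYP-D3(BJ)/def2-SVP, comes to 4.9 kcal/mol at B3LYP-D3(BJ)/def2-SVP, 11.5 kcal/mol at B3LYP/6-31G(d), 10.1 kcal/mol at M06-2X/6-311+G(d,p), 12.6 kcal/mol at ωB97X-D/def2-TZVP and 9.0 kcal/mol at ωB97M-V/def2-TZVP.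

What does a surrounding medium change? For acetonitrile, going from the gas phase to the SMD (solvation model based on density) continuum model of acetonitrile at B3LYP-D3(BJ)/def2-SVP, in electronic energy, raises the barrier, counted from the separated molecules, by 1.2 kcal/mol. For toluene, going from the gas phase to the SMD (solvation model based on density) continuum model of toluene at B3LYP-D3(BJ)/def2-SVP, in electronic energy, raises the barrier, counted from the separated molecules, by 1.5 kcal/mol.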